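Bonds to be made and broken in `O=[C:3]=[CH:5]/[CH:4]=[CH:1]\[CH:2]=[CH:6]\c1ccccn1>>O=[C:3]1[CH:5]=[CH:4][CH:1]=[CH:2][C@@H:6]1c1ccccn1`: C3-C6 forms as the new bond, and no bond breaks outright. As drawn, from left to right, this step is a six-electron ring closure of a dienylketene to a cyclohexa-2,4-dienone.

The reactant is an open chain of six carbons, reading C3, C5, C4, C1, C2, C6, with three double bonds in it: C3-C5, C4-C1 and C2-C6. C3 is the ketene carbon at one end of the chain. It carries the oxygen through a carbon-oxygen double bond and bears no hydrogen. C5, C4, C1 and C2 each bear one hydrogen and no other group. C6, at the other end of the chain, bears one hydrogen and the pyridyl group, attached through the ring carbon next to the ring nitrogen. As drawn, C4-C1 is a cis double bond, with C5 and C2 on the same side. C2-C6 is drawn trans, with C1 and the pyridyl group on opposite sides.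

The two chain ends, C3 and C6, are the atoms that join. C3-C5 drops to a single bond, C4-C1 drops to a single bond and C2-C6 drops to a single bond. C5-C4 rises to a double bond and C1-C2 rises to a double bond. No hydrogen changes its atom, and no bond of the pyridyl group changes.

New in the product is a six-membered carbon ring closed by C3-C6. C3 is now a ketone carbon in that ring, and C6 is a drawn stereocentre bearing its hydrogen and the pyridyl group.

Geometries from B3LYP-D3(BJ)/def2-SVP; on them electronic energies in the gas phase, barriers from the reactant at its lowest located minimum. At B3LYP-D3(BJ)/def2-SVP this step's barrier is 10.9 kcal/mol, at B3LYP-D3(BJ)/def2-TZVP 12.4 kcal/mol: a move by +1.5 kcal/mol. The class's own record, 63 steps computed alike: a median move of +1.3 kcal/mol, eight of ten from +0.9 kcal/mol to +1.7 kcal/mol: this step lies inside that span. What to allow for on a next step of this class computed alike: 0.4 kcal/mol around the barrier at B3LYP-D3(BJ)/def2-SVP with the class's median added, as in eight of ten or more of these steps. On this step itself 10.9 kcal/mol with the median added gives 12.2 kcal/mol, 0.2 kcal/mol from the 12.4 kcal/mol at B3LYP-D3(BJ)/def2-TZVP: within that allowance.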